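The bonds that have to be made and broken carry their atom labels in `C[C:2](C)([N:9]=O)[CH2:3][CH2:8]N>>C[C:2](C)=[CH2:3].N[CH2:8][N:9]=O`. The class of this step gathers steps that start from one molecule, drawn from two public data sets and recomputed alike, in each of which, as here, a carbon-nitrogen bond forms, a carbon-carbon bond breaks, a carbon-nitrogen bond breaks and a carbon-carbon single bond becomes a double bond. Of a structure only the changing bonds, and which of them have an atom in common, decide on membership; 10 non-hydrogen atoms is the largest member's size. C8-N9 forms, C3-C8 breaks and C2-N9 breaks, while C2-C3 rises to a double bond. The reactant is a single open-chain molecule with two nitrogen functions, a primary amino group and a nitroso group. C2 is a tertiary carbon: it bears two methyl groups, the nitroso nitrogen N9 and the chain atom C3. N9 has a double bond to oxygen and, as drawn, C2 as its one carbon neighbour. C3 is a methylene group linking C2 to C8, and C8 is a methylene group bearing the amino group. At the saddle point the reacting atoms C2, C3, C8 and N9 form a ring of four atoms. Two molecules stand on the product side. One is a hydrocarbon of four carbons whose new double bond joins C2, with its two methyl groups, to C3, now a terminal methylene end. The other holds C8 as its sole carbon, bearing the amino group and, through the new bond, the nitroso nitrogen N9. Gas phase, electronic energies, barriers from the minimum at the reactant end of the path; the geometries come from B3LYP-D3(BJ)/def2-SVP. The barrier of this step: 65.4 kcal/mol at M06-2X/def2-TZVP; 66.2 kcal/mol at ωB97M-V/def2-TZVP; the move, +0.8 kcal/mol. The class's own record, 419 steps computed alike: a median move of +0.1 kcal/mol, eight of ten from -1.2 kcal/mol to +1.2 kcal/mol: this step lies inside that span. A small median move, +0.1 kcal/mol: the allowance is what to mind; the barrier at ωB97M-V/def2-TZVP of a next step computed alike is estimated by its barrier at M06-2X/def2-TZVP with the class's median added, give or take 1.3 kcal/mol: of the steps counted, eight of ten or more bear that out. 0.8 kcal/mol is this step's miss with nothing added, 0.7 kcal/mol its miss with the median added (65.4 kcal/mol gives 65.5 kcal/mol, against 66.2 kcal/mol at ωB97M-V/def2-TZVP); the second is within the allowance. The 419 steps counted include this step.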